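Which bonds change when the ketene and the aldehyde react in `CS[CH:5]=[C:4]=O.COC(=O)OC[CH:6]=[O:3]>>COC(=O)OC[C@@H:6]1[C@@H:5](SC)[C:4](=O)[O:3]1`, and how high is the barrier of this step?

The bonds to be made are C5-C6 and C4-O3. Of the bonds already present, none breaks: C5-C4 drops to a single bond, and C6-O3 drops to a single bond. The ketene `CS[CH:5]=[C:4]=O` has C4 in the middle of its chain, double-bonded to C5 on one side and to an unlabelled oxygen on the other. C5 carries one hydrogen and the methylthio group. The aldehyde `COC(=O)OC[CH:6]=[O:3]` brings C6 and O3, joined by a double bond. C6 also carries one hydrogen and a methylene group, and that methylene leads through an oxygen to a methyl carbonate. Each partner therefore offers two neighbouring atoms to the new bonds: C5 and C4 from the ketene, C6 and O3 from the aldehyde. C5 bonds to C6, and C4 bonds to O3.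

The product `COC(=O)OC[C@H:6]1[O:3][C:4](=O)[C@@H:5]1SC` is a beta-lactone with a four-membered ring. Walking round that ring one meets C6, C5, C4 and O3. C4 stays a carbonyl carbon, still double-bonded to the oxygen it brought from the ketene, and now single-bonded to C5 and to O3. C5 ends as a ring carbon with one hydrogen and the methylthio group, and C6 as a ring carbon with one hydrogen and the methyl carbonate arm on its methylene. Both are drawn as stereocentres. No bond inside the methylthio group or the methyl carbonate arm changes. What remains is the height of the barrier of this step.

No structure was relaxed in a solvent: each number there rests on single points at the gas-phase geometries and is set against the gas phase; energies are electronic, at B3LYP-D3(BJ)/def2-SVP, the barrier counted from the complex of the two partners; 0.5 kcal/mol or less counts as about the same. For the saddle point that joins these two partners, the calculation gives a barrier of 22.1 kcal/mol in the gas phase. Acetonitrile lowers the barrier by 1.5 kcal/mol in the conductor-like model and lowers it by 1.9 kcal/mol in SMD. Toluene lowers the barrier by 0.8 kcal/mol in the conductor-like model and lowers it by 0.9 kcal/mol in SMD. Of the two solvents in the conductor-like model, acetonitrile gives the lower barrier, by 0.7 kcal/mol. The charges are IAO charges. As drawn, the labelled atoms are C4, the middle carbon of the ketene; C5, the ketene carbon bearing the methylthio group; C6, the aldehyde carbon; and O3, the aldehyde oxygen; at them C5-C6 and C4-O3 form, and C5-C4 and C6-O3 each drop to a single bond. The labelled atoms bear 0.16 e less charge, whatever its sign, at the transition state than at the reactant end of the path. Of every 100 steps computed alike whose labelled atoms bear over 0.10 e less charge, signs aside, at the transition state, acetonitrile in the conductor-like model lowers the barrier in 31, leaves it about the same in 37 and raises it in 32: this step is one of the 31 with the lower barrier; in SMD acetonitrile lowers this step's barrier.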